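Which bonds change when these two molecules meet, and how high is the barrier between them?

Look first at which groups sit on the reacting atoms in the reaction as drawn: `[CH:7]#[N+:3][NH-:9].CC(C)[C:8](C)=[CH2:6]>>CC(C)[C@:8]1(C)[NH:9][N:3]=[CH:7][CH2:6]1`.

As drawn, from left to right, this step is a 1,3-dipolar cycloaddition of a nitrile imine to an alkene.

Take the nitrile imine, `[CH:7]#[N+:3][NH-:9]`, which is a chain of three heavy atoms: C7, N3 and N9. C7 stands at one end and bears one hydrogen, and a triple bond joins it to N3. N3, in the middle, bears no hydrogen and carries a formal positive charge. N9, at the other end, is singly bonded to N3, bears one hydrogen and carries a formal negative charge.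

The alkene, `CC(C)[C:8](C)=[CH2:6]`, has its double bond between C6 and C8. C6 is a methylene end with two hydrogens and no further group. C8 is the substituted end: it bears a methyl group and an isopropyl group, and no hydrogen.

Now pair the ends. The two ends of the chain, C7 and N9, meet the two carbons of the double bond. C7 joins the methylene end, so C7-C6 forms. N9 joins the substituted end, so N9-C8 forms. These are the two new bonds, and both belong to the same step. C6-C8 drops to a single bond, and C7-N3 drops to a double bond.

The product, `CC(C)[C@:8]1(C)[NH:9][N:3]=[CH:7][CH2:6]1`, holds a new five-membered ring of C8, N9, N3, C7 and C6, with its two nitrogens adjacent. C8 now bears the methyl group, the isopropyl group, N9 and C6, and it is drawn as a stereocentre. N9 keeps its hydrogen, C7 keeps its hydrogen and is double-bonded to N3, and C6 is a methylene group between C7 and C8. Every atom of the ring is formally neutral.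

Both barriers count from the separated molecules, at B3LYP-D3(BJ)/def2-SVP in the gas phase, with geometries and harmonic frequencies of that level; in this class two molecules meet at the saddle point.

Zero-point energy is what a molecule's vibrations keep at absolute zero; a barrier takes in its change from starting point to saddle point.

This reaction's barrier: 4.5 kcal/mol in electronic energy, 5.8 kcal/mol with zero-point energy; the correction is +1.3 kcal/mol.

In the 176 reactions counted for this class the median correction is +1.4 kcal/mol, four in five from +0.8 kcal/mol to +1.6 kcal/mol.

Adding 1.4 kcal/mol to the electronic barrier of each of these reactions gave the one with zero-point energy to within 0.6 kcal/mol in at least four cases in five: the margin to keep.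

This reaction's own sum, 5.9 kcal/mol, misses the computed 5.8 kcal/mol by 0.1 kcal/mol: inside the margin.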